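The formyl member: `O=Cc1cn[c:1]([N:8]=[N+:3]=[N-:6])[n:2]c1>>O=Cc1cn[c:1]2[n:8][n:3][n:6][n:2]2c1`. The phenyl member: `c1ccc(-c2cn[c:1]([N:8]=[N+:3]=[N-:6])[n:2]c2)cc1>>c1ccc(-c2cn[c:1]3[n:8][n:3][n:6][n:2]3c2)cc1`.

The two reactions shown share their class: either one, taken from left to right as drawn, is an azide-tetrazole ring closure.

In both reactions the reacting atoms are the same: a pyrimidine, a six-membered ring with two nitrogen atoms, whose carbon C1 stands between the ring nitrogen N2 and a second, unlabelled ring nitrogen and bears an azide chain of N8, N3 and N6 in a row, with N8 on C1. That is the left-hand side of each reaction: one molecule, with a formal positive charge on N3 and a formal negative charge on N6. The right-hand side of each is again one molecule, with no formal charges: a five-membered ring of C1, N8, N3, N6 and N2 is fused to the six-membered ring, and the two rings share the bond between C1 and N2. The right-hand side has one bond that the left-hand side lacks, N2-N6, and no bond between two atoms drawn on the left-hand side is gone. The formyl member carries a formyl group where the phenyl member carries a phenyl group, and that group is the one change between them. On both sides of each reaction it stands on the ring carbon across from C1. That carbon is neither an atom whose bonds change nor a neighbour of one: one ring carbon lies between it and N2, and two ring atoms lie between it and C1.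

The reaction energies compared are electronic ones, from the single level B3LYP-D3(BJ)/def2-SVP; in the solvent model no structure is relaxed again: reactants and products stand as optimised in the gas phase; lower means further towards the negative; at 1.0 kcal/mol or less apart, two reaction energies are too close to call; either member's reaction energy is a difference between the reactant and the product, each at its lowest located minimum: right-hand side less left-hand side.

Taken in the gas phase, the reaction energy is 7.6 kcal/mol in the formyl member's case and 6.1 kcal/mol in the phenyl member's: the phenyl member is lower in reaction energy by 1.5 kcal/mol.

The formyl member's reaction energy in a conductor-like polarizable continuum model of acetonitrile amounts to 1.4 kcal/mol, the phenyl member's to 0.0 kcal/mol: a difference of 1.4 kcal/mol, and the phenyl member lies lower.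

The phenyl member's reaction energy less the formyl member's equals the energy of an exchange on paper, in which the phenyl member's reaction runs forwards and the formyl member's backwards.

On going from the gas phase to the conductor-like model of acetonitrile the reaction energy of the formyl member shifts by -6.2 kcal/mol, the one of the phenyl member by -6.1 kcal/mol; with its sign, the difference is -1.5 kcal/mol before and -1.4 kcal/mol after the change, 0.1 kcal/mol apart.

From 176 reactions of this class 217 pairs were formed and counted: one reaction energy shifts by 5.8 kcal/mol and a pair's difference by 0.4 kcal/mol (median sizes); in eight pairs out of ten the difference changes by 0.7 kcal/mol at most; a lower member can be named in the gas phase in 57 pairs: in the conductor-like model of acetonitrile the same member is lower in 43, the other in none, and the call is too close in 14; this pair was itself counted.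

On a further pair from this class, carry the difference in the gas phase over unchanged; eight times out of ten the difference in the conductor-like model of acetonitrile lies within 0.7 kcal/mol of that; in 43 of the 57 ranked pairs the lower member stays the same; for a single reaction energy the median shift is 5.8 kcal/mol, two times the difference's 0.4 kcal/mol or more; whether the continuum model is right in itself, these counts do not say.

In this pair the difference changes by 0.1 kcal/mol, within the rule's 0.7 kcal/mol; the phenyl member stays the lower member, in the gas phase and in the conductor-like model of acetonitrile.

How often such an estimate holds was counted on some computed cases of the class; for further cases it may hold less often.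

The gas-phase reaction energies are better taken from ωB97M-V/def2-TZVP, which on the same geometries gives +2.4 kcal/mol for the formyl member and +0.7 kcal/mol for the phenyl member. In acetonitrile that makes -3.8 kcal/mol for the formyl member, which is downhill, not uphill.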